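The reaction drawn as `Fc1cccc([C:2]2=[C:7](Cl)[CH2:4][C:9](=[O:6])[CH2:8]2)c1>>[O+:6]#[C-:9].Fc1cccc([C:2]([C:7](Cl)=[CH2:4])=[CH2:8])c1` requires two bonds to break, C4-C9 and C8-C9, and both of them end at the carbonyl carbon C9. No bond forms between atoms that were apart; everything else is a change of bond order among atoms already joined. The reactant is a five-membered ring holding a ketone and one carbon-carbon double bond. Going round it, the carbonyl carbon C9 is bonded to the methylene carbon C8, C8 to C2, C2 to C7, C7 to the methylene carbon C4, and C4 to C9. C2 carries the phenyl ring with its fluorine in the meta position, and C7 carries chlorine. The double bond is C7-C2, and one methylene carbon separates C9 from each end of it.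

With C4-C9 and C8-C9 broken, C9 and O6 stand alone as carbon monoxide, `[C-:9]#[O+:6]`. C9-O6, a double bond in the ketone, is drawn there as a triple bond. The four carbons that remain, C8, C2, C7 and C4, make up the open chain of the diene `[CH2:4]=[C:7](Cl)[C:2](=[CH2:8])c1cccc(F)c1`. C4-C7 rises to a double bond, C2-C8 rises to a double bond, and C7-C2 drops to a single bond. No hydrogen moves: C4 and C8 are methylene carbons in the ring and methylene ends in the diene. The aryl group stays on C2 and the chlorine stays on C7. What the drawing leaves open is the height of the saddle point that connects this ring to the diene and carbon monoxide.

No structure was relaxed in a solvent: each number there rests on single points at the gas-phase geometries and is set against the gas phase; energies are electronic, at B3LYP-D3(BJ)/def2-SVP, the barrier counted from the minimum at the reactant end of the path; 0.5 kcal/mol or less counts as about the same. For this extrusion the calculation finds a barrier of 56.5 kcal/mol in the gas phase. That saddle point lies on the path from the ring ketone to the open diene. For acetonitrile, the conductor-like model raises the barrier by 1.8 kcal/mol; SMD raises it by 3.8 kcal/mol. For toluene, the conductor-like model raises the barrier by 1.0 kcal/mol; SMD raises it by 3.2 kcal/mol. C9 is the one atom that both broken bonds share. In the conductor-like model the barrier comes out 0.8 kcal/mol higher in acetonitrile than in toluene. O6 stays bonded to C9 on both sides of the reaction as drawn. Charges are IAO charges. The labelled atoms are the ring carbons C2, C7, C4, C9 and C8 of the reactant and the carbonyl oxygen O6; at them C4-C9 and C8-C9 break, C4-C7 and C2-C8 each rise to a double bond, C7-C2 drops to a single bond, and C9-O6 becomes the triple bond of carbon monoxide. Signs aside, the labelled atoms bear 0.43 e less charge at the transition state than at the reactant end of the path. Take 100 steps computed alike whose labelled atoms bear over 0.10 e less charge, signs aside, at the transition state: acetonitrile in the conductor-like model lowers the barrier in 31 of them, leaves it about the same in 36 and raises it in 33; this step is among the 33 with the higher barrier; in SMD acetonitrile raises this step's barrier.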